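The first partner, `C[C:2]#[N+:9][N-:4]c1ccccc1`, is drawn as a chain of three reacting atoms. C2 carries a methyl group and is triply bonded to N9, which bears the formal positive charge. N9 is singly bonded to N4, which bears the formal negative charge and a phenyl ring. The second partner, `CO[C:3]#[C:5]C`, is an alkyne with unlike ends: C3 carries a methoxy group, C5 a methyl group. The product, `CO[c:3]1[n:4](-c2ccccc2)[n:9][c:2](C)[c:5]1C`, is a five-membered ring with two adjacent nitrogen atoms.

Reading the labels from one side of the equation to the other gives the bonds at issue. C2-C5 forms, joining the two carbon atoms that each carry a methyl group. N4-C3 forms, joining the nitrogen that bears the phenyl ring to the carbon that bears the methoxy group. The ring is completed by the links already present in the partners, C2 to N9, N9 to N4, and C5 to C3. The methoxy group and the phenyl ring thus end up on neighbouring ring atoms, and the two methyl groups likewise.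

The drawn structures leave several matters open. How many stages does the path have? Where along it does the transition state lie, and how high? How far has each of the two new bonds come at that point? These are questions about energies and about the extent of bond change, and both need a convention. For the energies, barriers are counted from the complex of the two partners; unless something else is named they are given in electronic energy, in the gas phase, at B3LYP-D3(BJ)/def2-SVP. For the electronic descriptors, the charges are IAO charges and the bond orders are of Wiberg's kind, in the IAO basis.

On the overall form of the profile, the path has a single stage. Attention then goes to the top of that profile, and to the two gaps that are to close, the one between C2 and C5 and the one between N4 and C3. The calculation finds that at 19% of the stretch of the path in which the bonds change the electronic energy at B3LYP-D3(BJ)/def2-SVP in the gas phase is 12.7 kcal/mol above the complex of the two partners, with C2-C5 at 2.42 Å (bond order 0.18), N4-C3 at 2.37 Å (0.17). This point is the saddle point itself: the transition state lies at 19% of the stretch of the path in which the bonds change. As to its character, judged by how far the bond changes have come, the transition state is early. For the comparison of the two contacts there, C2-C5 and N4-C3 are about equally far along at the transition state.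

The height of the climb is a barrier in electronic energy above the complex of the two partners at B3LYP-D3(BJ)/def2-SVP in the gas phase that comes to 12.7 kcal/mol. A single-point energy on the same geometries yields a barrier in electronic energy above the complex of the two partners at ωB97M-V/def2-TZVP//B3LYP-D3(BJ)/def2-SVP in the gas phase that comes to 14.5 kcal/mol.

Beyond the saddle point, each new bond has its own midpoint on the path. In the computed bond orders, C2-C5 reaches half of its change at 47% of the stretch of the path in which the bonds change, and N4-C3 reaches half of its change at 54% of that stretch.

What remains to be inspected is the product end of the path, where the ring atoms stand at bonding distance and the energy of the closed ring can be set against the starting complex. There, at 97% of the stretch of the path in which the bonds change the electronic energy at B3LYP-D3(BJ)/def2-SVP in the gas phase is 79.1 kcal/mol below the complex of the two partners, with C2-C5 at 1.46 Å (bond order 1.20), N4-C3 at 1.46 Å (1.09).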